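What could the forecaster see, and what stayed hidden from it? It saw the drawn structures and the bonds that change, while the numbers of the calculation stayed out of its sight. The step as drawn is `[cH:11]1[cH:9][cH:1][n:7][n:5][cH:3]1.CC(=O)N[CH:2]=[CH2:10]>>CC(=O)N[C@H:2]1[C@H:3]2[CH:11]=[CH:9][C@H:1]([N:7]=[N:5]2)[CH2:10]1`. The step drawn here, read from left to right, is a Diels-Alder reaction of an azine with an alkene. Partner A is `[cH:11]1[cH:9][cH:1][n:7][n:5][cH:3]1`, which bears C1, C3, N5, N7, C9 and C11, and partner B is `[CH2:10]=[CH:2]NC(C)=O`, which bears C2 and C10.

What do the drawings themselves say? Partner A is a six-membered ring of four carbons and two adjacent nitrogens. N7 is bonded to C1 and N5 to C3. In partner B, C2 bears the acetamido group through its nitrogen, and C10 is the methylene end. Two bonds form, C1-C10 and C3-C2. In the drawn product, N7 and N5 are joined by a double bond, and so are C11 and C9.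

Which new bond should be the more advanced? The forecaster reasoned that the acetamido group on C2 would be a strong donor into the alkene. It expected that donation to make C10 the nucleophilic end of partner B. Partner A should then be electrophilic at the carbons next to the nitrogens. The forecaster expected C1-C10 to be the more advanced bond. It expected C3-C2 to stay noticeably longer.

What should the barrier and the look of the transition state be? The forecaster reasoned that disrupting the six-membered ring would push the barrier up. It reasoned that the donor on partner B would shrink the frontier-orbital gap. The forecaster judged that a balance of these two effects would fix the barrier. The forecaster concluded that the transition state would be central overall. It reasoned that one bond would be well along and the other only partly advanced.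

How long are the forming bonds at the saddle point? The optimised structure has a single imaginary frequency of 557i cm-1 and C1-C10 measuring 1.96 Å at the transition state. The forecast of 2.10 Å for C1-C10 is 0.14 Å longer than the calculated value and counts as a hit. At C2 the same structure shows C3-C2 measuring 2.29 Å. The forecast of 2.62 Å for C3-C2 is 0.33 Å longer than the calculated value. The path ends with C1-C10 measuring 1.56 Å at the product end of the path and C3-C2 measuring 1.57 Å.

How far have these bonds come, then? The charges are IAO charges and the bond orders are of Wiberg's kind, in the IAO basis, at B3LYP-D3(BJ)/def2-SVP. The saddle point carries a bond order of 0.53 for C1-C10 at the transition state and a bond order of 0.32 for C3-C2. On the scale of the whole change, C1-C10 stands at 55% of its change in bond order, and C3-C2 stands at 35% of its change in bond order. On average the two forming bonds stand at 45% of their change in bond order, with a synchronicity of 0.78 at the transition state. The blind forecast that the transition state would be central holds: this is a central transition state. C1-C10 is further along than C3-C2 at the transition state, and the path runs in one stage.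

What has become of the old bonds at that point? Across the ring of partner A the saddle point has a bond order of 1.66 for N7-N5 at the transition state and a bond order of 1.62 for C11-C9. Next to the nitrogens stand a bond order of 1.16 for C1-N7 and a bond order of 1.25 for N5-C3. The carbon neighbours of the reacting ring atoms show a bond order of 1.19 for C9-C1 and a bond order of 1.24 for C11-C3. In partner B the old double bond has a bond order of 1.38 for C10-C2.

Which way has charge moved? Partner A has taken up 0.13 e of charge at the transition state, and partner B has given up 0.13 e of charge at the transition state. The frontier orbitals on the two sides are the HOMO of partner B at -6.3 eV at B3LYP-D3(BJ)/def2-SVP and the LUMO of partner A at -1.6 eV at B3LYP-D3(BJ)/def2-SVP. Of the two possible pairings, the gap from the HOMO of partner A to the LUMO of partner B at B3LYP-D3(BJ)/def2-SVP, 6.0 eV, is larger than the gap from the HOMO of partner B to the LUMO of partner A at B3LYP-D3(BJ)/def2-SVP, 4.7 eV.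

What does it cost to reach the saddle point? Unless something else is named, an energy here is an electronic energy at ωB97M-V/def2-TZVP on geometries from B3LYP-D3(BJ)/def2-SVP in the gas phase and a barrier is counted from the separated molecules. Both partners must leave their relaxed shapes. The electronic distortion energy of partner A at B3LYP-D3(BJ)/def2-SVP in the gas phase, 28.0 kcal/mol, is larger than that of partner B, 12.8 kcal/mol. The 28.0 kcal/mol of electronic energy to distort partner A, the 12.8 kcal/mol of electronic energy to distort partner B and the electronic interaction energy of -17.5 kcal/mol between them add up to the barrier of 23.3 kcal/mol in electronic energy above the separated molecules at B3LYP-D3(BJ)/def2-SVP in the gas phase.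

Where does the step end, and how high is the climb on the way there? Over the whole step the calculation gives a -10.1 kcal/mol reaction energy in electronic energy between the separate, relaxed molecules of the two sides at ωB97M-V/def2-TZVP//B3LYP-D3(BJ)/def2-SVP in the gas phase. The climb itself comes out as a 26.6 kcal/mol barrier in electronic energy above the separated molecules at ωB97M-V/def2-TZVP//B3LYP-D3(BJ)/def2-SVP in the gas phase. The blind forecast of 22.0 kcal/mol for the barrier in electronic energy above the separated molecules at ωB97M-V/def2-TZVP//B3LYP-D3(BJ)/def2-SVP in the gas phase lies 4.6 kcal/mol under the calculated value.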